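`C[SiH:8](C)[O:4]/[CH:2]=[CH:6]\[CH:1]=[N:7]\c1cccc(F)c1`

We start with the silicon, Si8, on the left-hand structure: it carries two methyl groups and one hydrogen, and it is bonded to O4. From there we walk along the chain. O4 is bonded to C2, C2 is double-bonded to C6, C6 is joined to C1, and C1 is double-bonded to N7, which carries a phenyl ring with one fluorine. C2, C6 and C1 each carry one hydrogen, and the chain from O4 to N7 counts five atoms.

Here is the whole step on the board: `C[SiH:8](C)[O:4]/[CH:2]=[CH:6]\[CH:1]=[N:7]\c1cccc(F)c1>>C[SiH:8](C)[N:7](c1cccc(F)c1)/[CH:1]=[CH:6]\[CH:2]=[O:4]`.

The step drawn here, read from left to right, is a 1,5-shift of a silyl group from oxygen to nitrogen.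

Reading the two sides against each other, we see that N7-Si8 forms and O4-Si8 breaks. C1-C6 rises to a double bond and C2-O4 rises to a double bond. N7-C1 drops to a single bond and C6-C2 drops to a single bond.

We keep one thing fixed throughout: the saddle point and the minima on both sides are optimised at B3LYP-D3(BJ)/def2-SVP, and every other level is a single point on those geometries.

So what is open? How high is the saddle point above the reactant? How far does that number differ from one level to the next? And which reaction energy goes with each level?

To put a height on the board we need a convention: energies are given in electronic energy at B3LYP-D3(BJ)/def2-SVP in the gas phase, unless something else is named, and a barrier is counted from the reactant at its lowest located minimum. The geometry's own level brings a barrier of 7.7 kcal/mol in electronic energy above the reactant at its lowest located minimum at B3LYP-D3(BJ)/def2-SVP in the gas phase. Beside it we write a 2.2 kcal/mol reaction energy in electronic energy between the separate, relaxed molecules of the two sides at B3LYP-D3(BJ)/def2-SVP in the gas phase.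

Now we turn to the single points. This single point brings a barrier of 9.5 kcal/mol in electronic energy above the reactant at its lowest located minimum at B3LYP/def2-SVP//B3LYP-D3(BJ)/def2-SVP in the gas phase. Beside it we write a 4.7 kcal/mol reaction energy in electronic energy between the separate, relaxed molecules of the two sides at B3LYP/def2-SVP//B3LYP-D3(BJ)/def2-SVP in the gas phase. At B3LYP-D3(BJ)/def2-SVP, in electronic energy, the D3(BJ) dispersion term lowers the barrier, counted from the reactant at its lowest located minimum, by 1.8 kcal/mol.

Two further single points come next. One single point brings a barrier of 7.4 kcal/mol in electronic energy above the reactant at its lowest located minimum at B3LYP-D3(BJ)/6-31G(d)//B3LYP-D3(BJ)/def2-SVP in the gas phase. Beside it we write a 2.4 kcal/mol reaction energy in electronic energy between the separate, relaxed molecules of the two sides at B3LYP-D3(BJ)/6-31G(d)//B3LYP-D3(BJ)/def2-SVP in the gas phase. In electronic energy in the gas phase, the change from B3LYP-D3(BJ)/def2-SVP to B3LYP-D3(BJ)/6-31G(d)//B3LYP-D3(BJ)/def2-SVP moves the barrier, counted from the reactant at its lowest located minimum, by 0.3 kcal/mol, which counts as about the same. The other single point brings a barrier of 8.8 kcal/mol in electronic energy above the reactant at its lowest located minimum at B3LYP-D3(BJ)/def2-TZVP//B3LYP-D3(BJ)/def2-SVP in the gas phase. With it goes a 3.6 kcal/mol reaction energy in electronic energy between the separate, relaxed molecules of the two sides at B3LYP-D3(BJ)/def2-TZVP//B3LYP-D3(BJ)/def2-SVP in the gas phase.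

Two more levels remain on our list. The calculation has a barrier of 7.0 kcal/mol in electronic energy above the reactant at its lowest located minimum at M06-2X/6-31G(d)//B3LYP-D3(BJ)/def2-SVP in the gas phase, and with it goes a 2.8 kcal/mol reaction energy in electronic energy between the separate, relaxed molecules of the two sides at M06-2X/6-31G(d)//B3LYP-D3(BJ)/def2-SVP in the gas phase. In electronic energy in the gas phase, the change from B3LYP-D3(BJ)/def2-SVP to M06-2X/6-31G(d)//B3LYP-D3(BJ)/def2-SVP moves the barrier, counted from the reactant at its lowest located minimum, by 0.7 kcal/mol, which counts as about the same. The last single point brings a barrier of 7.2 kcal/mol in electronic energy above the reactant at its lowest located minimum at ωB97X-D/def2-SVP//B3LYP-D3(BJ)/def2-SVP in the gas phase. Beside it we write a 1.3 kcal/mol reaction energy in electronic energy between the separate, relaxed molecules of the two sides at ωB97X-D/def2-SVP//B3LYP-D3(BJ)/def2-SVP in the gas phase. In electronic energy in the gas phase, the change from B3LYP-D3(BJ)/def2-SVP to ωB97X-D/def2-SVP//B3LYP-D3(BJ)/def2-SVP moves the barrier, counted from the reactant at its lowest located minimum, by 0.5 kcal/mol, which counts as about the same.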